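Could you take me through this step from its structures, and tell me what its barrier comes to?

Start with the drawing and the groups at the reacting atoms: `C/[N:9]=[CH:1]/[O:5][C:8](=O)C1CCCC1>>C[N:9]([CH:1]=[O:5])[C:8](=O)C1CCCC1`. The step drawn here, read from left to right, is a Mumm rearrangement.

Take the nitrogen end of the reactant. N9 carries a methyl group and is joined by a double bond to C1. C1 is a carbon with a single hydrogen, and its third neighbour is O5. O5 is in turn bonded to C8, and this oxygen links C1 and C8. C8 is a carbonyl carbon: it holds a doubly bonded oxygen of its own, which bears no label, and it is attached to a ring carbon. That ring is a cyclopentane of five carbons, and every bond in it stays as drawn. Neither molecule bears a formal charge, and the two are isomers, with the same atoms on both sides.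

N9 and O5 are both attached to C1, with that one carbon between them. The acyl group on O5, made up of C8, its oxygen and the ring, passes across this chain of three atoms to N9. At C8, the new bond N9-C8 forms and O5-C8 breaks. Within the chain, C1-O5 rises to a double bond and C1-N9 drops to a single bond. What is new in the product, `C[N:9]([CH:1]=[O:5])[C:8](=O)C1CCCC1`, is a nitrogen bearing three carbons: the methyl carbon, C8 and C1, which is now a formyl carbon with O5 as its carbonyl oxygen.

The geometries come from B3LYP-D3(BJ)/def2-SVP; the barriers, electronic energies in the gas phase, count from the reactant at its lowest located minimum. This step's barrier is 19.2 kcal/mol at B3LYP-D3(BJ)/def2-SVP and 18.6 kcal/mol at B3LYP-D3(BJ)/def2-TZVP: it moves by -0.6 kcal/mol. For that change the class's median is -0.1 kcal/mol over 96 steps computed alike; eight of ten lie between -0.6 kcal/mol and +0.5 kcal/mol; this step lies at the lower edge of that span. Between B3LYP-D3(BJ)/def2-SVP and B3LYP-D3(BJ)/def2-TZVP the class's median move is small, -0.1 kcal/mol: on a next step of this class computed alike it is the allowance that counts: 0.6 kcal/mol around the barrier at B3LYP-D3(BJ)/def2-SVP with the median added, as in eight of ten or more of these steps. For this step too the sum came within the allowance: 19.1 kcal/mol, 0.5 kcal/mol from its barrier at B3LYP-D3(BJ)/def2-TZVP; without the median added the miss is 0.6 kcal/mol; this step is itself among the 96 steps counted.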